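Which bonds change in the step `C1CC[C:2]([N+:6](=[O:5])[O-:8])([CH:4]2CCC2)CC1>>[O:5]=[N:6][OH:8].C1CC[C:2](=[C:4]2CCC2)CC1`, and how high is its barrier?

The step drawn here, read from left to right, is a five-centre loss of nitrous acid from a nitroalkane.

C2 is a carbon of the six-membered ring and carries no hydrogen; beyond the ring it bears the nitro group, through C2-N6, and the four-membered ring, through C4-C2. C4 belongs to that four-membered ring and carries one hydrogen, H4. In the nitro group N6 has a formal positive charge, O8 has a formal negative charge, and O5 is drawn double-bonded to N6. The path from H4 to O8 runs through C4, C2 and N6. Two bonds break: H4-C4 and C2-N6. One bond forms: H4-O8, which passes the hydrogen from carbon to oxygen. C4-C2 rises to a double bond, which now joins the two rings, and C4 bears no hydrogen. In the other product, nitrous acid, O8 bears the former H4 and no atom has a formal charge.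

Counted from the reactant at its lowest located minimum: electronic energies, gas phase, geometries from B3LYP-D3(BJ)/def2-SVP throughout. This step's barrier is 48.2 kcal/mol at B3LYP-D3(BJ)/def2-SVP and 51.3 kcal/mol at ωB97M-V/def2-TZVP: it moves by +3.1 kcal/mol. In its class 94 steps are computed alike, median move +3.1 kcal/mol; eight of ten of those steps lie between +2.5 kcal/mol and +4.5 kcal/mol: this step lies inside that span. With the median of the class added, the barrier at B3LYP-D3(BJ)/def2-SVP met the one at ωB97M-V/def2-TZVP within 1.4 kcal/mol in eight of ten or more of the counted steps; the same sum and allowance serve for a next step computed alike. With nothing added this step's barriers at B3LYP-D3(BJ)/def2-SVP and at ωB97M-V/def2-TZVP lie 3.1 kcal/mol apart; counting the median in, the sum is 51.3 kcal/mol, the distance 0.0 kcal/mol: within the allowance. This step belongs to the 94 steps counted.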